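The reactant of the bromo member, `C[C:7]1=[C:4](Br)[CH2:8]S[CH2:6]1`, is a five-membered ring holding one sulfur atom. Its double bond joins C4 and C7; C7 bears a methyl group and C4 a bromine atom. C8 stands beside C4, C6 beside C7, and each of these two carbons flanks the sulfur and carries two hydrogens, among them H8 on C8 and H6 on C6. Drawn as a reaction, the step is `C[C:7]1=[C:4](Br)[CH2:8]S[CH2:6]1>>C[c:7]1[c:4](Br)[cH:8]s[cH:6]1.[H][H]`. H8-H6 forms, H8-C8 breaks and C6-H6 breaks. The 3-cyanophenyl member, with reactant `C[C:7]1=[C:4](c2cccc(C#N)c2)[CH2:8]S[CH2:6]1`, carries a 3-cyanophenyl group on C4 in place of the bromine; every other atom is the same. C4 takes part in none of the three bonds that form or break, yet it stands next to C8, which holds H8.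

From the structures alone, one would expect the aryl ring to extend conjugation at the transition state as C8 acquires trigonal character. The forecaster reasoned that the growing ring pi density could spread partly into the aryl ring. The forecaster thought that the cyano group would weaken that conjugation but would also make the aryl ring a better acceptor. A bromine atom should offer only weak lone-pair donation and inductive withdrawal, and its effect on the transition state should be close to neutral. The forecaster expected the 3-cyanophenyl member to have the lower barrier and guessed the width of the gap.

What follows is electronic energy at ωB97M-V/def2-TZVP on geometries from B3LYP-D3(BJ)/def2-SVP in the gas phase, with each barrier counted from the reactant at its lowest located minimum, wherever nothing else is named. On the direction of the effect, the blind forecast that the 3-cyanophenyl member would have the lower barrier holds: the barrier in electronic energy above the reactant at its lowest located minimum at ωB97M-V/def2-TZVP//B3LYP-D3(BJ)/def2-SVP in the gas phase for the bromo member, 65.0 kcal/mol, is higher than that for the 3-cyanophenyl member, 62.8 kcal/mol. The blind forecast of 1.0 kcal/mol for the gap by which the 3-cyanophenyl member would lie below the other, both barriers taken in electronic energy above the reactant at its lowest located minimum at ωB97M-V/def2-TZVP//B3LYP-D3(BJ)/def2-SVP in the gas phase, came out 1.2 kcal/mol too small, which counts as a hit. Between the two members, the barrier in electronic energy above the reactant at its lowest located minimum at ωB97M-V/def2-TZVP//B3LYP-D3(BJ)/def2-SVP in the gas phase of the bromo member lies 2.2 kcal/mol above that of the 3-cyanophenyl member.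

The saddle point of each member comes next. Bond orders are Wiberg bond orders in the IAO basis and charges are IAO charges, at B3LYP-D3(BJ)/def2-SVP. The two bonds to hydrogen are the ones to ask about: H8-C8 sits at the carbon next to C4, and C6-H6 at the carbon on the far side of the sulfur. C6-H6 and H8-C8 are about equally far along at the transition state of the bromo member. C6-H6 and H8-C8 are about equally far along at the transition state of the 3-cyanophenyl member. Over the reacting atoms and bonds, the two members are about the same in the mean share of their change in bond order that the three forming and breaking bonds have made, the charge on H8, the charge on C8, the charge on C6, the charge on H6 and the synchronicity, all at the transition state. Along the path, the transition state is central in both members.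

The step ends with the separated products and dihydrogen. At that end, the reaction energy in electronic energy between the separate, relaxed molecules of the two sides at ωB97M-V/def2-TZVP//B3LYP-D3(BJ)/def2-SVP in the gas phase for the 3-cyanophenyl member, 16.4 kcal/mol, is lower than that for the bromo member, 18.0 kcal/mol. For comparison, the barrier in electronic energy above the reactant at its lowest located minimum at B3LYP-D3(BJ)/def2-SVP in the gas phase for the 3-cyanophenyl member, 59.3 kcal/mol, is lower than that for the bromo member, 61.9 kcal/mol.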